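The question is what "the barrier" of the step `CO[c:6]1o[cH:8][cH:1][cH:2]1.CC/[CH:9]=[N:7]/C>>CC[C@H:9]1[C@H:8]2O[C@:6](OC)([CH:2]=[CH:1]2)[N:7]1C` means, and how high it stands. C6 carries a methoxy group and the ring oxygen, and C8, the other carbon beside that oxygen, carries a hydrogen. The imine carbon C9 bears an ethyl group, and N7 bears a methyl group. Two bonds form, C6-N7 and C8-C9. C1-C2 rises to a double bond, while C8-C1, C2-C6 and C9-N7 each drop to a single bond.

As drawn, from left to right, this step is a hetero-Diels-Alder reaction of a diene with a heterodienophile.

From the structures the forecaster reasoned that a neutral imine would be a sluggish dienophile. It reasoned that the furan would have to give up its delocalization in the transition state. The forecaster expected both costs to appear in the barrier. For the overall energy one would expect two new sigma bonds to replace one carbon-nitrogen pi bond and that delocalization. The forecaster judged that the bridged product would pay for the lost delocalization. It thought that the new carbon bearing methoxy, the ring oxygen and nitrogen would gain some stabilization from its three heteroatoms. The forecaster concluded that the reaction would run downhill.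

To put numbers on this, unless the sentence names something else, read every energy as electronic energy at ωB97M-V/def2-TZVP on geometries from B3LYP-D3(BJ)/def2-SVP in the gas phase and every barrier as measured from the separated molecules. The calculation arrives at a barrier of 21.8 kcal/mol at ωB97M-V/def2-TZVP//B3LYP-D3(BJ)/def2-SVP in the gas phase, in electronic energy, above the separated molecules. On the height of this climb, the blind forecast of 28.0 kcal/mol for the barrier in electronic energy above the separated molecules at ωB97M-V/def2-TZVP//B3LYP-D3(BJ)/def2-SVP in the gas phase came out 6.2 kcal/mol too high.

Zero-point energy is the vibrational energy that a molecule keeps even in its lowest vibrational state. With that term included, the step shows a barrier of 23.3 kcal/mol at ωB97M-V/def2-TZVP//B3LYP-D3(BJ)/def2-SVP in the gas phase, in electronic energy with zero-point energy, above the separated molecules. Enthalpy comes next, with a barrier of 22.5 kcal/mol at ωB97M-V/def2-TZVP//B3LYP-D3(BJ)/def2-SVP in the gas phase, in enthalpy, above the separated molecules. Free energy brings a barrier of 37.1 kcal/mol at ωB97M-V/def2-TZVP//B3LYP-D3(BJ)/def2-SVP in the gas phase, in free energy (harmonic, 1 atm), above the separated molecules. The treatment of low modes gives a barrier of 37.4 kcal/mol at ωB97M-V/def2-TZVP//B3LYP-D3(BJ)/def2-SVP in the gas phase, in free energy (low modes after Grimme, 1 atm), above the separated molecules. A change of standard state gives a barrier of 35.2 kcal/mol at ωB97M-V/def2-TZVP//B3LYP-D3(BJ)/def2-SVP in the gas phase, in free energy (harmonic, 1 M), above the separated molecules. The low-mode treatment at that standard state gives a barrier of 35.5 kcal/mol at ωB97M-V/def2-TZVP//B3LYP-D3(BJ)/def2-SVP in the gas phase, in free energy (low modes after Grimme, 1 M), above the separated molecules.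

The zero can move as well, to the minimum at the reactant end of the path. There the calculation reports a barrier of 26.1 kcal/mol at ωB97M-V/def2-TZVP//B3LYP-D3(BJ)/def2-SVP in the gas phase, in electronic energy, above the complex of the two partners. The free-energy counterpart is a barrier of 31.0 kcal/mol at ωB97M-V/def2-TZVP//B3LYP-D3(BJ)/def2-SVP in the gas phase, in free energy (harmonic, 1 M), above the complex of the two partners. Counted from the complex of the two partners the barrier in electronic energy at B3LYP-D3(BJ)/def2-SVP in the gas phase is 6.5 kcal/mol higher than counted from the separated molecules. The depth of the complex is no sharp number here: in a double-zeta basis close partners borrow each other's basis functions, and that lowers both the complex and the transition state by a few kcal/mol against the separated molecules.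

Where the step leads is the final question. The geometry level has a 0.1 kcal/mol reaction energy at B3LYP-D3(BJ)/def2-SVP in the gas phase, in electronic energy, between the minima at the two ends of the path. The path has a -6.0 kcal/mol reaction energy at ωB97M-V/def2-TZVP//B3LYP-D3(BJ)/def2-SVP in the gas phase, in electronic energy, between the minima at the two ends of the path. The step has a -10.2 kcal/mol reaction energy at ωB97M-V/def2-TZVP//B3LYP-D3(BJ)/def2-SVP in the gas phase, in electronic energy, between the separate, relaxed molecules of the two sides. The blind forecast of -10.0 kcal/mol for the reaction energy in electronic energy between the separate, relaxed molecules of the two sides at ωB97M-V/def2-TZVP//B3LYP-D3(BJ)/def2-SVP in the gas phase came out 0.2 kcal/mol too high, which counts as a hit.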